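The cyanomethyl member is drawn as `CC(=O)/[CH:9]=[N+:7](/C)[O-:4].N#CC[CH:2]=[CH2:5]>>CC(=O)[C@@H:9]1[N:7](C)[O:4][C@@H:2](CC#N)[CH2:5]1`, and the nitro member as `CC(=O)/[CH:9]=[N+:7](/C)[O-:4].O=[N+]([O-])[CH:2]=[CH2:5]>>CC(=O)[C@H:9]1[N:7](C)[O:4][C@H:2]([N+](=O)[O-])[CH2:5]1`.

The two reactions shown share their class: either one, taken from left to right as drawn, is a 1,3-dipolar cycloaddition of a nitrone to an alkene.

Both left-hand sides hold the same nitrone: C9 is double-bonded to N7, and N7, with a formal positive charge, carries O4, with a formal negative charge. Beside it stands an alkene with one substituent, in which C2 is double-bonded to the terminal carbon C5. Each right-hand side holds a single molecule, with a saturated five-membered ring running through C9, N7, O4, C2 and C5; the formal charges on N7 and O4 are absent there. In both reactions the right-hand side has two bonds that the left-hand side lacks: C9-C5 forms, and O4-C2 forms. C9-N7 drops to a single bond and C5-C2 drops to a single bond, so the two double bonds of those atoms are gone. The one group that is changed is the substituent on C2. In the cyanomethyl member it is attached through its methylene carbon, so the cyano group stands one carbon away from C2. In the nitro member the nitrogen of the nitro group is bonded directly to C2. C2 is an atom whose bonds change, so the changed group sits on such an atom on both sides: on an alkene carbon at the left, and on the ring carbon bonded to O4 and C5 at the right.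

The same structures, those optimised in the gas phase, are used in both media; which member has the lower, that is the more negative, reaction energy is said only for differences above 1.0 kcal/mol; one definition serves both members: right-hand side less left-hand side, taken between the separate, relaxed molecules of the two sides; the reaction energies compared are electronic ones, from the single level B3LYP-D3(BJ)/def2-SVP.

The reaction energies in the gas phase are -30.3 kcal/mol (the cyanomethyl member) and -31.7 kcal/mol (the nitro member), so that the nitro member lies 1.4 kcal/mol lower.

In a conductor-like polarizable continuum model of toluene the cyanomethyl member shows a reaction energy of -28.3 kcal/mol, the nitro member one of -29.7 kcal/mol: a difference of 1.4 kcal/mol, and the nitro member lies lower.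

On paper, the nitro member's reaction forwards and the cyanomethyl member's backwards add up to an exchange, whose energy is the nitro member's reaction energy less the cyanomethyl member's.

On going from the gas phase to the conductor-like model of toluene the reaction energy of the cyanomethyl member shifts by +2.0 kcal/mol, the one of the nitro member by +2.0 kcal/mol; the difference is -1.4 kcal/mol both times: unchanged to the tenth.

For 542 counted pairs from 654 reactions of the class, this change of medium shifts a reaction energy by 2.2 kcal/mol and the difference within a pair by 0.4 kcal/mol, median sizes; in eight pairs out of ten the difference changes by at most 0.8 kcal/mol; for the 389 pairs that can be ranked in the gas phase, the ranking in the conductor-like model of toluene is the same in 359, reversed in none and too close to call in 30; the pairs counted for the class include this pair.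

For one more pair from the class, take the difference in the conductor-like model of toluene to be its value in the gas phase: within 0.8 kcal/mol of that value eight times out of ten; in 359 of the 389 ranked pairs the lower member stays the same; a difference changes by 0.4 kcal/mol in the median, a reaction energy on its own shifts by 2.2 kcal/mol: at least twice as much; the 0.8 kcal/mol reflects how the differences scatter, not how accurate the continuum model is.

The rule holds exactly here: the difference is the same to the tenth at both settings; the nitro member stays the lower member, in the gas phase and in the conductor-like model of toluene.

How often such an estimate holds was counted on some computed cases of the class; for further cases it may hold less often.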